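`COC[CH2:6][OH:7].Fc1cccc([N:1]=[CH2:5])c1`

Student: Which bonds change when these two molecules react, and what does the path look like?

Tutor: The bonds to make are H6-C5 and H7-N1, the bonds to break are H6-C6 and O7-H7, with each hydrogen named for the atom it starts on, and every one of the heavy-atom labels stands in the reaction as drawn: `COC[CH2:6][OH:7].Fc1cccc([N:1]=[CH2:5])c1>>COC[CH:6]=[O:7].Fc1cccc([NH:1][CH3:5])c1`. Let us read the two sides slowly. On the left, `COC[CH2:6][OH:7]` has O7 carrying H7, and C6 carrying O7, H6, a second hydrogen and the carbon that bears the methoxy group. Its partner `[CH2:5]=[N:1]c1cccc(F)c1` has a double bond between N1 and C5; C5 is a methylene end, and N1 is attached to a six-membered ring that also bears a fluorine. So H6 passes from C6 to C5, and H7 passes from O7 to N1. On the right, C6-O7 rises to a double bond in `COC[CH:6]=[O:7]`, and C5-N1 drops to a single bond in `[CH3:5][NH:1]c1cccc(F)c1`, where N1 holds the former H7 and C5 has become a methyl group. The methoxy group and the fluorinated ring are drawn alike on both sides of the arrow.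

The step drawn here, read from left to right, is an uncatalysed transfer of two hydrogens from an alcohol to an imine.

Now to the path you asked about. The path runs in one stage. Two conventions apply from here on. What follows is electronic energy at B3LYP-D3(BJ)/def2-SVP in the gas phase, with each barrier counted from the complex of the two partners, wherever nothing else is named. By bond order is meant the Wiberg bond order in the IAO basis, by charge the IAO charge.

Our walk starts with H6 and H7, and with the four bonds that touch them. Once 1% of the stretch of the path in which the bonds change lies behind, the electronic energy at B3LYP-D3(BJ)/def2-SVP in the gas phase has come to 10.1 kcal/mol above the complex of the two partners; H6-C5 measures 1.90 Å (bond order 0.06), H7-N1 measures 1.68 Å (0.13), H6-C6 measures 1.11 Å (0.89), O7-H7 measures 0.98 Å (0.74).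

Stay with C5 and N1, the atoms that receive H6 and H7. How high is the barrier for this step? The calculation comes to a 26.9 kcal/mol barrier in electronic energy above the complex of the two partners at B3LYP-D3(BJ)/def2-SVP in the gas phase. Beside it stands a 34.9 kcal/mol barrier in electronic energy above the complex of the two partners at ωB97M-V/def2-TZVP//B3LYP-D3(BJ)/def2-SVP in the gas phase.

Where does the transition state lie? The transition state lies at 53% of the stretch of the path in which the bonds change. And how far have the four forming and breaking bonds come there? At the transition state the four forming and breaking bonds stand, on average, at 48% of their change in bond order; under 40% counts as early and over 60% as late, so it is central; the per cent of the stretch measures something else, the place on the way.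

Now look once more at H6 on its way from C6 to C5, and at H7 on its way from O7 to N1. Once 53% of the stretch of the path in which the bonds change lies behind, the electronic energy at B3LYP-D3(BJ)/def2-SVP in the gas phase has come to 26.9 kcal/mol above the complex of the two partners; H6-C5 measures 1.48 Å (bond order 0.36), H7-N1 measures 1.19 Å (0.53), H6-C6 measures 1.27 Å (0.57), O7-H7 measures 1.29 Å (0.36).

From the point at 53% of that stretch the energy has 39.0 kcal/mol yet to fall to the minimum at the product end of the path. Next comes a reaction energy that comes to -12.1 kcal/mol in electronic energy between the minima at the two ends of the path at B3LYP-D3(BJ)/def2-SVP in the gas phase.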